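What happens, from the bonds to the energies, in the step `COC(=O)[C:3]#[N+:7][S-:2].COC(=O)[C:8]#[C:9]c1ccccc1>>COC(=O)[c:3]1[n:7][s:2][c:8](C(=O)OC)[c:9]1-c1ccccc1`? How much of the two new ring bonds exists at the transition state, and how high does the path climb to reach it?

The step drawn here, read from left to right, is a 1,3-dipolar cycloaddition of a nitrile sulfide to an alkyne.

Partner A is `COC(=O)[C:3]#[N+:7][S-:2]`, which bears S2, C3 and N7, and partner B is `COC(=O)[C:8]#[C:9]c1ccccc1`, which bears C8 and C9. In partner A, C3 carries an ester group and is triple-bonded to N7, and N7 carries the terminal sulfur atom S2. In partner B, C8 and C9 share a triple bond, with an ester group on C8 and a phenyl ring on C9. The product as drawn has a five-membered ring, with both ester groups and the phenyl ring as substituents.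

Two bonds form: C3-C9 and S2-C8. No bond is drawn as broken. C3-N7 and C9-C8 are drawn triple on the left and stand in the ring on the right.

Do these changes come in one stage or in several? Along the path the bonds change in one stage.

What does the saddle point look like? The optimised structure has 2.46 Å for C3-C9 and 2.53 Å for S2-C8 at the transition state. The finished ring has C3-C9 at 1.44 Å at the product end of the path and S2-C8 at 1.74 Å.

How far has each bond come? The charges are IAO charges and the bond orders are of Wiberg's kind, in the IAO basis, at B3LYP-D3(BJ)/def2-SVP. The new bonds show a C3-C9 bond order of 0.18 at the transition state and an S2-C8 bond order of 0.26. The two bonds drawn triple show a C3-N7 bond order of 2.20 and a C9-C8 bond order of 2.44. C3-C9 has made 14% of its change in bond order, and S2-C8 has made 22% of its change in bond order. The two forming bonds have made 18% of their change in bond order on average, and the transition state is early.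

Does charge move at the sulfur end and at the carbon it meets? S2 carries a charge of -0.02 e on S2 at the reactant end of the path and then a charge of 0.16 e on S2 at the transition state. C8 carries a charge of -0.08 e on C8 at the reactant end of the path and then a charge of -0.12 e on C8 at the transition state.

How high is the climb? Barriers are counted from the complex of the two partners; unless something else is named they are given in free energy (harmonic, 1 atm), in the gas phase, at ωB97M-V/def2-TZVP//B3LYP-D3(BJ)/def2-SVP. The calculation arrives at a barrier of 15.8 kcal/mol in free energy (harmonic, 1 atm) above the complex of the two partners at ωB97M-V/def2-TZVP//B3LYP-D3(BJ)/def2-SVP in the gas phase.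

What does it cost to bend each partner into shape? The electronic distortion energy of partner A at B3LYP-D3(BJ)/def2-SVP in the gas phase, 12.2 kcal/mol, is larger than that of partner B, 10.6 kcal/mol. The 12.2 kcal/mol of electronic energy to distort partner A, the 10.6 kcal/mol of electronic energy to distort partner B and the electronic interaction energy of -18.9 kcal/mol between them add up to the barrier of 3.9 kcal/mol in electronic energy above the separated molecules at B3LYP-D3(BJ)/def2-SVP in the gas phase.

Where does the step end? The path closes with a reaction energy of -77.4 kcal/mol in free energy (harmonic, 1 atm) between the minima at the two ends of the path at ωB97M-V/def2-TZVP//B3LYP-D3(BJ)/def2-SVP in the gas phase.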